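Let us put the two reactants on the board, `CO[C:7](=[CH2:9])[NH2:8]` and `O=[C:1]=[O:4]`, with the product `[H]/[N:8]=[C:7](\OC)[CH2:9][C:1](=O)[OH:4]` beside them. The forecaster's first thought was that C9 should be a strongly nucleophilic carbon. The forecaster reasoned that the methoxy group and the amino group on C7 both push electron density onto that terminal carbon. It reasoned that the carbon atom C1 would be the place where this density is taken up.

What do the drawings themselves say? C9-C1 forms and O4-H8 forms, while N8-H8 breaks. In the reactant C9-C7 is drawn double, and it drops to a single bond in the product. C7-N8 is drawn single in the reactant, and it rises to a double bond in the product, while C1-O4 drops from a double bond to a single bond. The reacting atoms C1, O4, H8, N8, C7 and C9 close a ring of six atoms at the transition state.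

Now the rest of the forecast. The forecaster argued that the donor groups should let the new carbon-carbon contact be well shortened at the saddle point. It thought that O4 would become basic enough to accept H8 only as the three-atom partner bends. The forecaster judged the amino hydrogen to be weakly acidic, so it expected H8 to sit closer to N8 than to O4, with the oxygen-hydrogen distance stretched beyond a normal bond.

On the barrier, the forecaster reasoned that this partner should be a poor electrophile that must bend considerably. It also thought that a polarised transition state would find no stabilisation from its surroundings. The forecaster concluded that the donor groups would bring the barrier down somewhat within the range it had in mind for ene-type additions of this partner. As to position, the forecaster argued that bond formation would be partly advanced and the hydrogen transfer incomplete, and it expected the two sides to lie close in energy, so it guessed a central transition state.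

The RGD1 data set reports no path followed from this saddle point at a DFT level; it assigned the saddle point to this reaction with a trained classifier. The saddle point and the energies are the set's: electronic energies at B3LYP-D3/TZVP in the gas phase, each side as the set optimised it, each molecule on its own. Ours, at B3LYP-D3(BJ)/def2-SVP on the set's geometries, are the bond orders (Wiberg, IAO basis) and the IAO charges.

We begin with the geometry of the ring, at the new carbon-carbon contact. The optimised saddle point has C9-C1 at 1.71 Å at the transition state. For this distance, the forecast of 2.05 Å for C9-C1 was 0.34 Å too long.

Next we look at where H8 sits between its two neighbours. On the nitrogen side we find N8-H8 at 1.05 Å, and on the oxygen side O4-H8 at 1.73 Å. The forecast of 1.45 Å for O4-H8 was 0.28 Å too short.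

How do the bond orders divide the change among these three bonds? In the calculation, the bond order of C9-C1 at the transition state, 0.69, is larger than that of O4-H8, 0.13. The bond that breaks keeps a bond order of 0.76 for N8-H8 at the transition state. For the two bonds of the backbone that change their order, the same picture shows a bond order of 1.15 for C9-C7 and a bond order of 1.44 for C7-N8. Inside the three-atom partner we read a bond order of 1.51 for C1-O4.

How far has each bond come, as a share of its own change? For the carbon-carbon bond, C9-C1 stands at 75% of its change in bond order. For the two bonds to H8, O4-H8 stands at 18% of its change in bond order, and N8-H8 stands at 21% of its change in bond order. We can also put the three into one figure: on average the three forming and breaking bonds stand at 38% of their change in bond order. On the position of the saddle point between the two sides, the blind forecast that the transition state would be central does not hold: this is an early transition state.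

That leaves the energies. The two sides are set against each other by a -1.4 kcal/mol reaction energy. For the way back, the data set has a reverse barrier of 11.0 kcal/mol above the product. In the forward direction the calculation gives a 9.6 kcal/mol barrier above the separate reactants. Against that height, the blind forecast of 26.0 kcal/mol for the barrier was 16.4 kcal/mol too high.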